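What could the forecaster see? The structures, the bonds that change, the level and the medium. What could it not see? Any number of the calculation. I begin from the same place.

The step as drawn is `C[C:9]#[N:8].C[CH:1](N)[CH2:2][NH2:7]>>C/[C:9](=[N:8]/[H])[CH:1](C)N.[NH:7]=[CH2:2]`. Partner A is `C[CH:1](N)[CH2:2][NH2:7]`, which bears C1, C2, H7 and N7, and partner B is `C[C:9]#[N:8]`, which bears N8 and C9. I read partner A first. C1 carries a methyl group, an amino group and C2. C2 is a methylene carbon joined to N7, and N7 holds H7. Partner B is simpler: a methyl group on C9, and C9 triply bonded to N8.

Now the bonds. C1-C2 breaks and N7-H7 breaks. C1-C9 forms and H7-N8 forms. C2-N7 rises to a double bond. C9-N8 goes from triple to double. The reacting atoms C1, C2, N7, H7, N8 and C9 form a ring of six atoms at the transition state.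

The forecaster reasoned that breaking an unactivated carbon-carbon bond in this way would be costly. It reasoned that the strong triple bond would make a poor partner. The forecaster expected the amino group on C1 to help only modestly. It expected the two products to be weakly stabilised. The forecaster argued that the reaction would be about thermoneutral or somewhat endothermic. Such a balance should keep the transition state from being very early. The forecaster concluded that the cost of the carbon-carbon cleavage would fix the barrier. It expected a transition state roughly midway. It expected C1-C9 to be still long there. It expected N7-H7 to be stretched with H7 shared between the two nitrogens.

Now the calculation. One convention comes before any energy: energies are given in electronic energy at ωB97M-V/def2-TZVP//B3LYP-D3(BJ)/def2-SVP in the gas phase, unless something else is named, and a barrier is counted from the complex of the two partners. I take the overall energy first, and the calculation has a reaction energy in electronic energy between the minima at the two ends of the path at ωB97M-V/def2-TZVP//B3LYP-D3(BJ)/def2-SVP in the gas phase that comes to 16.1 kcal/mol.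

Now the climb. On the geometries optimised at B3LYP-D3(BJ)/def2-SVP, the saddle point's and those of the minima on both sides, the barrier in electronic energy above the complex of the two partners in the gas phase comes to 77.6 kcal/mol at B3LYP-D3(BJ)/def2-SVP, 89.1 kcal/mol at M06-2X/def2-TZVP and 90.1 kcal/mol at ωB97M-V/def2-TZVP. The blind forecast of 58.0 kcal/mol for the barrier in electronic energy above the complex of the two partners at ωB97M-V/def2-TZVP//B3LYP-D3(BJ)/def2-SVP in the gas phase lies 32.1 kcal/mol under the calculated value. The path has a single stage.

I go to the geometry of the saddle point, starting with the new carbon-carbon contact. The optimised structure has C1-C9 measuring 2.09 Å at the transition state. The forecast of 2.20 Å for C1-C9 is 0.11 Å longer than the calculated value and counts as a hit.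

Across the ring I turn to the bond that gives up H7. The structure opens with N7-H7 measuring 1.02 Å at the reactant end of the path. Next comes N7-H7 measuring 1.08 Å at the transition state. The forecast of 1.30 Å for N7-H7 is 0.22 Å longer than the calculated value.

Two bonds remain. The carbon-carbon bond under cleavage has C1-C2 measuring 1.54 Å at the reactant end of the path and then C1-C2 measuring 2.70 Å at the transition state. The contact at the other nitrogen has H7-N8 measuring 1.63 Å and then H7-N8 measuring 1.03 Å at the product end of the path.

Next, the frontier orbitals. Partner A has the HOMO of partner A at -6.2 eV at B3LYP-D3(BJ)/def2-SVP, and partner B has the LUMO of partner B at 0.8 eV at B3LYP-D3(BJ)/def2-SVP. The gap from the HOMO of partner B to the LUMO of partner A at B3LYP-D3(BJ)/def2-SVP, 10.2 eV, is larger than the gap from the HOMO of partner A to the LUMO of partner B at B3LYP-D3(BJ)/def2-SVP, 7.0 eV.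

Where does the charge go? The bond orders are of Wiberg's kind, in the IAO basis and the charges are IAO charges, at B3LYP-D3(BJ)/def2-SVP. Partner A has given up 0.28 e of charge at the transition state, and partner B has taken up 0.28 e of charge at the transition state. I check the two nitrogens. N8 goes with N8 with a charge of -0.25 e at the reactant end of the path and then N8 with a charge of -0.43 e at the transition state. N7 goes with N7 with a charge of -0.55 e at the reactant end of the path and then N7 with a charge of -0.35 e at the transition state.

Now the bond orders at the saddle point. For the two new bonds, the bond order of C1-C9 at the transition state, 0.44, is larger than that of H7-N8, 0.19. For the two bonds under cleavage, the bond order of N7-H7 at the transition state, 0.70, is larger than that of C1-C2, 0.22. The two remaining bonds come next: C2-N7 with a bond order of 1.57 at the transition state, and C9-N8 with a bond order of 2.41.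

How far has each bond come? C1-C2 has covered 77% of the way to its product bond order, and C1-C9 has covered 46% of the way to its product bond order. For the two bonds at H7, N7-H7 has covered 25% of the way to its product bond order, and H7-N8 has covered 21% of the way to its product bond order. Along the path C1-C9 lags behind C1-C2. Along the path N7-H7 and H7-N8 change together. The four forming and breaking bonds have made 42% of their change in bond order on average at the transition state. The blind forecast that the transition state would be central holds: this is a central transition state.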